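`C/[C:8]([CH3:3])=[CH:6]/[CH-:1][N+:9]#[C:2]c1cccc([N+](=O)[O-])c1`

A: Look at the left-hand structure. C8 carries two methyl groups, and C3 is the carbon of one of them. C8 is double-bonded to C6, and C6 is bonded to C1, which bears the formal negative charge. C1 is bonded to N9, which bears the formal positive charge and is triple-bonded to C2. C2 carries a phenyl ring with a nitro group in the meta position.

B: And the right-hand side?

A: The reaction as drawn is `C/[C:8]([CH3:3])=[CH:6]/[CH-:1][N+:9]#[C:2]c1cccc([N+](=O)[O-])c1>>C[C:8](=[CH2:3])/[CH:6]=[CH:1]\[N:9]=[CH:2]\c1cccc([N+](=O)[O-])c1`.

B: So which bonds change?

A: The H3-C3 bond breaks and the H3-C2 bond forms. C3-C8 rises to a double bond, C6-C1 rises to a double bond, C8-C6 drops to a single bond, and N9-C2 drops to a double bond. The nitrophenyl ring and the second methyl group keep their bonds as drawn.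

B: What do we call the step?

A: The step drawn here, read from left to right, is a [1,6] shift of hydrogen from a methyl group, cis to the dipole on the far carbon of the vinyl group, to the nitrile carbon of a C-vinyl nitrile ylide, giving a 2-azatriene.

B: How high is its barrier? And when we say "the barrier", which number do we mean, and from where is it counted?

A: Fix the convention first: the setting, unless another is named: electronic energy, ωB97M-V/def2-TZVP//B3LYP-D3(BJ)/def2-SVP, the gas phase, with a barrier measured from the reactant at its lowest located minimum. For this saddle point the calculation finds a 15.6 kcal/mol barrier in electronic energy above the reactant at its lowest located minimum at ωB97M-V/def2-TZVP//B3LYP-D3(BJ)/def2-SVP in the gas phase.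

B: That is the bare electronic energy. What happens once the vibrations enter, starting with zero-point energy?

A: That correction brings us to a 13.4 kcal/mol barrier in electronic energy with zero-point energy above the reactant at its lowest located minimum at ωB97M-V/def2-TZVP//B3LYP-D3(BJ)/def2-SVP in the gas phase.

B: Enthalpy next?

A: In that kind of energy the step has a 12.5 kcal/mol barrier in enthalpy above the reactant at its lowest located minimum at ωB97M-V/def2-TZVP//B3LYP-D3(BJ)/def2-SVP in the gas phase.

B: And free energy?

A: Here the step stands at a 15.1 kcal/mol barrier in free energy (harmonic, 1 atm) above the reactant at its lowest located minimum at ωB97M-V/def2-TZVP//B3LYP-D3(BJ)/def2-SVP in the gas phase. With the other standard state, the value is a 15.1 kcal/mol barrier in free energy (harmonic, 1 M) above the reactant at its lowest located minimum at ωB97M-V/def2-TZVP//B3LYP-D3(BJ)/def2-SVP in the gas phase.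

B: What is the treatment of low modes after Grimme?

A: Each vibration's entropy is placed between that of a harmonic oscillator and that of a free rotor, the softer the vibration the closer to the rotor, while zero-point energy and enthalpy stay harmonic. With it the step has a 14.6 kcal/mol barrier in free energy (low modes after Grimme, 1 atm) above the reactant at its lowest located minimum at ωB97M-V/def2-TZVP//B3LYP-D3(BJ)/def2-SVP in the gas phase. The other standard state gives a 14.6 kcal/mol barrier in free energy (low modes after Grimme, 1 M) above the reactant at its lowest located minimum at ωB97M-V/def2-TZVP//B3LYP-D3(BJ)/def2-SVP in the gas phase.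

B: From what other point can the count start?

A: The path has a starting point of its own, with a 13.6 kcal/mol barrier in electronic energy above the minimum at the reactant end of the path at ωB97M-V/def2-TZVP//B3LYP-D3(BJ)/def2-SVP in the gas phase.

B: Where does the step lead?

A: The step shows a reaction energy that comes to -24.1 kcal/mol in electronic energy between the minima at the two ends of the path at ωB97M-V/def2-TZVP//B3LYP-D3(BJ)/def2-SVP in the gas phase. The calculation also yields a reaction energy that comes to -19.2 kcal/mol in electronic energy between the minima at the two ends of the path at B3LYP-D3(BJ)/def2-SVP in the gas phase.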